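Ring closure of `[H]/N=C(\O)C=C=N`: notes on the blind forecast, then the calculation.

On seeing the structures, the forecaster thought of the lone pair on the imine nitrogen reaching for the terminal nitrogen of the cumulated end of the chain. The forecaster pictured the electrons of the neighbouring double bond being pushed onto carbon while the new sigma bond grows, and it reasoned that the ring would carry separated charges. To the forecaster that separation should be costly without a surrounding medium. It argued that a proton shift could relieve the cost, and it thought that no such shift belongs to this step. The forecaster reasoned that two nitrogens with lone pairs would repel each other along the whole approach. It also expected that the straight cumulated unit would have to bend before the two ends could meet. The hydroxyl group was thought to help the attacking nitrogen only slightly. From all this the forecaster expected a hard climb to the saddle point. It inferred that a product so costly should pull the transition state toward itself, so the saddle point was expected to come late. The nitrogen-nitrogen distance there should then be contracted already, though the forecaster thought that it would still stand above the bonded value.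

What can be read off the drawing, for my own orientation. The labelled reaction is `[H]/[N:5]=[C:4](\O)[CH:6]=[C:7]=[NH:1]>>O[c:4]1[nH:5][nH+:1][c-:7][cH:6]1`. The chain runs N5, C4, C6, C7, N1, with the hydroxyl group on C4 and one hydrogen on each nitrogen. N5-N1 forms, and that is the only bond drawn new. The product `O[c:4]1[cH:6][c-:7][nH+:1][nH:5]1` is a five-membered ring with a formal positive charge on N1 and a formal negative charge on C7. At the transition state the reacting atoms form a ring of five atoms.

Now the calculation, geometry to start with. The optimised saddle point has N5-N1 at 1.78 Å at the transition state, to be set beside N5-N1 at 1.41 Å at the product end of the path. On that distance, the blind forecast of 1.90 Å for N5-N1 at the transition state is 0.12 Å longer than the calculated value and counts as a hit.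

Next question: how far have the electrons moved at that point? A convention is needed here: charges are IAO charges and bond orders are Wiberg bond orders in the IAO basis, at B3LYP-D3(BJ)/def2-SVP. The new bond shows a bond order of 0.57 for N5-N1 at the transition state. Around the ring come a bond order of 1.41 for C4-N5, a bond order of 1.29 for C4-C6 and a bond order of 1.45 for C6-C7. The remaining ring bond carries a bond order of 1.75 for N1-C7. For the attacking nitrogen I note a charge of -0.52 e on N5 at the reactant end of the path and a charge of -0.40 e on N5 at the transition state. Its partner has a charge of -0.34 e on N1 at the reactant end of the path and a charge of -0.18 e on N1 at the transition state. As a share of the whole change, N5-N1 has covered 57% of the way to its product bond order. Also worth writing down: the path has a single stage. Regarding where the saddle point lies along the path, the blind forecast that the transition state would be late does not hold: the saddle point is central.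

Energies close the notes, and they need their convention too: unless something else is named, an energy here is an electronic energy at M06-2X/def2-TZVP on geometries from B3LYP-D3(BJ)/def2-SVP in the gas phase, and a barrier is counted from the minimum at the reactant end of the path. Between the two ends the computed profile has a reaction energy in electronic energy between the minima at the two ends of the path at M06-2X/def2-TZVP//B3LYP-D3(BJ)/def2-SVP in the gas phase that comes to 35.4 kcal/mol. The climb to the saddle point is a barrier in electronic energy above the minimum at the reactant end of the path at M06-2X/def2-TZVP//B3LYP-D3(BJ)/def2-SVP in the gas phase that comes to 49.1 kcal/mol. The blind forecast of 38.0 kcal/mol for the barrier in electronic energy above the minimum at the reactant end of the path at M06-2X/def2-TZVP//B3LYP-D3(BJ)/def2-SVP in the gas phase lies 11.1 kcal/mol under the calculated value.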